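Start with the drawing: `O=c1o[cH:6][c:1](C(F)(F)F)[cH:3][cH:5]1.CC(C)(C)[C:2]#[CH:7]>>CC(C)(C)[C:2]1=[CH:7][C@H:6]2OC(=O)[C@@H:5]1[CH:3]=[C:1]2C(F)(F)F`. The ring partner, `O=c1[cH:5][cH:3][c:1](C(F)(F)F)[cH:6]o1`, is a six-membered ring with a carbonyl group next to the ring oxygen. C5 stands next to that carbonyl carbon and C6 next to the ring oxygen, while C1, the neighbour of C6, carries the trifluoromethyl group. The alkyne `[CH:7]#[C:2]C(C)(C)C` has a tert-butyl group on C2, and C7 at the other end bears a hydrogen. Two bonds form, C5-C2 and C6-C7.

What do we change? Only the group on C2. In the second member the alkyne is `C#CB(OC)OC`, with a dimethoxyboryl group in the place of the tert-butyl group. You see that the group sits directly on an atom that gains a bond.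

What would you expect from the structures alone? The forecaster reasoned that the ring partner was electron-poor. The forecaster thought that a plain alkyl alkyne would be a weak partner. The tert-butyl group was expected to get in the way of the forming C5-C2 bond. The dimethoxyboryl group should impose little such cost. The forecaster reasoned that the empty orbital on boron would conjugate with the triple bond and polarise it. Both directions of electron flow should then be open to that alkyne. The forecaster concluded that the dimethoxyboryl member would have the lower barrier, and it guessed a figure for the gap.

Barriers are counted from the separated molecules; unless something else is named they are given in electronic energy, in the gas phase, at ωB97M-V/def2-TZVP//B3LYP-D3(BJ)/def2-SVP. As to the direction of the effect, the blind forecast that the dimethoxyboryl member would have the lower barrier holds: the barrier in electronic energy above the separated molecules at ωB97M-V/def2-TZVP//B3LYP-D3(BJ)/def2-SVP in the gas phase for the dimethoxyboryl member, 19.1 kcal/mol, is lower than that for the tert-butyl member, 22.2 kcal/mol. The blind forecast of 4.0 kcal/mol for the gap by which the dimethoxyboryl member would lie below the other, both barriers taken in electronic energy above the separated molecules at ωB97M-V/def2-TZVP//B3LYP-D3(BJ)/def2-SVP in the gas phase, came out 0.9 kcal/mol too large, which counts as a hit.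

What does the swap on C2 do to the barrier? The barrier in electronic energy above the separated molecules at ωB97M-V/def2-TZVP//B3LYP-D3(BJ)/def2-SVP in the gas phase of the dimethoxyboryl member lies 3.1 kcal/mol below that of the tert-butyl member. For comparison, the barrier in electronic energy above the separated molecules at B3LYP-D3(BJ)/def2-SVP in the gas phase for the tert-butyl member, 17.1 kcal/mol, is higher than that for the dimethoxyboryl member, 13.2 kcal/mol.

Now look at each transition state for yourself. By bond order is meant the Wiberg bond order in the IAO basis, by charge the IAO charge, at B3LYP-D3(BJ)/def2-SVP. The transition state is early in both members. The group sits on C2. The bond to ask about is C5-C2, and beside it C6-C7. At the transition state of the tert-butyl member, C5-C2 is less advanced than C6-C7. At the transition state of the dimethoxyboryl member, C6-C7 is further along than C5-C2. The two members are about the same in the share of its change in bond order that C5-C2 has made, the share of its change in bond order that C6-C7 has made and the charge on C6, all at the transition state.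

What, then, differs? Look at C2 itself. The charge on C2 at the transition state of the tert-butyl member, 0.01 e, is more positive than that at the transition state of the dimethoxyboryl member, -0.10 e. And C5, the atom it is bonding to? The tert-butyl member shows a charge of -0.21 e on C5 at the transition state of the tert-butyl member, and the dimethoxyboryl member shows a charge of -0.19 e on C5 at the transition state of the dimethoxyboryl member.

Where does each step end? The reaction energy in electronic energy between the separate, relaxed molecules of the two sides at ωB97M-V/def2-TZVP//B3LYP-D3(BJ)/def2-SVP in the gas phase for the dimethoxyboryl member, -36.0 kcal/mol, is higher than that for the tert-butyl member, -41.5 kcal/mol.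

That leaves C7, the end carbon of the alkyne. The charge on C7 at the transition state of the dimethoxyboryl member, -0.19 e, is more positive than that at the transition state of the tert-butyl member, -0.23 e. Does the charge on C7 at the transition state go along with the barrier here?

In this pair the lower barrier in electronic energy above the separated molecules at ωB97M-V/def2-TZVP//B3LYP-D3(BJ)/def2-SVP in the gas phase goes with the less negative charge on C7 at the transition state.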